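`CO[c:4]1[cH:1][cH:6]oc(=O)[cH:2]1.C[C:5]#[C:8]Br>>CO[C:4]1=[CH:1][C@@H:6]2OC(=O)[C@H:2]1[C:8](Br)=[C:5]2C`

`CO[c:4]1[cH:1][cH:6]oc(=O)[cH:2]1.CS[C:8]#[C:5]C>>CO[C:4]1=[CH:1][C@H:6]2OC(=O)[C@@H:2]1[C:8](SC)=[C:5]2C`

One class holds both reactions shown: taken from left to right as drawn, either one is a Diels-Alder reaction of a 2-pyrone with an alkyne.

The bromo member and the methylthio member share one left-hand molecule, a pyrone with a methoxy group on C4, whose ring runs through C2, C4, C1, C6, the ring oxygen and the carbonyl carbon. The other left-hand molecule in each is an alkyne, with a methyl group on C5 and the varied group on C8. The right-hand side of each holds one bicyclic product, with C2 and C6 as its bridgeheads. Two bonds form in both reactions: C2-C8 and C6-C5. No pair of bonded atoms is parted in the drawing; the remaining changes are changes of bond order. C4-C1 rises to a double bond, C2-C4 and C1-C6 each drop to a single bond, and the C8-C5 triple bond drops to a double bond. The one changed group is the substituent on C8: a bromine atom in the bromo member, and a methylthio group, bound through sulfur, in the methylthio member. It sits directly on an atom whose bonds change on each side: an alkyne carbon on the left-hand side, and on the right-hand side an alkene carbon at one end of the new C2-C8 bond.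

Reactants and products keep their gas-phase structures, and the solvent model is applied to these in a single-point calculation; the reaction energies compared are electronic ones, from the single level B3LYP-D3(BJ)/def2-SVP; lower means further towards the negative; at 1.0 kcal/mol or less apart, two reaction energies are too close to call; one definition serves both members: right-hand side less left-hand side, taken between the separate, relaxed molecules of the two sides.

The bromo member's reaction energy in the gas phase amounts to -39.3 kcal/mol, the methylthio member's to -35.1 kcal/mol, so that the bromo member lies 4.2 kcal/mol lower.

In a conductor-like polarizable continuum model of acetonitrile the bromo member shows a reaction energy of -37.4 kcal/mol, the methylthio member one of -33.1 kcal/mol; the difference comes to 4.3 kcal/mol, and the lower value belongs to the bromo member.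

Run the methylthio member's reaction forwards and the bromo member's backwards, on paper: the energy of that exchange is the methylthio member's reaction energy less the bromo member's.

Between the gas phase and the conductor-like model of acetonitrile the shifts in reaction energy are +1.9 kcal/mol for the bromo member, +2.0 kcal/mol for the methylthio member; the difference reads +4.2 kcal/mol in the gas phase and +4.3 kcal/mol in the conductor-like model of acetonitrile and so changes by 0.1 kcal/mol.

For 533 pairs from 315 reactions of the class, a reaction energy shifts by 2.0 kcal/mol in the median, a difference by 0.5 kcal/mol (sizes only); eight in ten differences change by 0.9 kcal/mol at most; of 414 pairs with a lower member in the gas phase, that member is still the lower in the conductor-like model of acetonitrile in 383, the other one in none, and the call is too close in 31; that count includes this pair.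

If the pair is a new one of this class, take the difference as it stands in the gas phase and use that value in the conductor-like model of acetonitrile: eight pairs out of ten stay within 0.9 kcal/mol; in 383 of the 414 ranked pairs the lower member stays the same; the 0.5 kcal/mol of a difference compares with 2.0 kcal/mol for a reaction energy on its own: at least double; the accuracy of the continuum model is not what these counts test.

Carried over unchanged, this pair's difference would be off by 0.1 kcal/mol, within the 0.9 kcal/mol allowed; the bromo member stays the lower member, in the gas phase and in the conductor-like model of acetonitrile.

How often such an estimate holds was counted on some computed cases of the class; for further cases it may hold less often.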